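In `C[Si](C)(C)[C:9]1=[CH:3][C:4](=O)[C@@H:8]1C#N>>C[Si](C)(C)/[C:9]([CH:3]=[C:4]=O)=[CH:8]/C#N`, C4-C8 has to be broken. No bond has to be made between atoms that are unconnected in the reactant. As drawn, from left to right, this step is an electrocyclic ring opening of a cyclobutenone to a vinylketene. The reactant `C[Si](C)(C)[C:9]1=[CH:3][C:4](=O)[C@@H:8]1C#N` has a ring of four carbon atoms. Read around that ring, C4 is the carbonyl carbon: it bears the oxygen through a double bond outside the ring and is joined by single bonds to C3 and C8. C3 carries one hydrogen and is doubly bonded to C9. C9 bears the trimethylsilyl group and is joined by a single bond to C8. C8 bears one hydrogen and the cyano group, and it is a stereocentre as drawn. The one sigma bond that is cut is C4-C8, between the carbonyl carbon and the carbon that carries the cyano group. C4-C8 breaks, and this opens the ring. The remaining changes are changes of order along the chain of C4, C3, C9 and C8: C4-C3 rises to a double bond, C3-C9 drops to a single bond, and C9-C8 rises to a double bond. The trimethylsilyl group and the cyano group keep their own bonds. No atom enters or leaves, so reactant and product are isomers. What is new in the product `C[Si](C)(C)/[C:9]([CH:3]=[C:4]=O)=[CH:8]/C#N` is an open chain that ends in the ketene unit of C3, C4 and the oxygen, and a double bond between C9 and C8, drawn with the trimethylsilyl group on C9 and the cyano group on C8 on opposite sides. C8 is no longer a stereocentre. Both barriers count from the minimum at the reactant end of the path, at B3LYP-D3(BJ)/def2-SVP, with geometries and harmonic frequencies of that level, as an ideal gas at 298.15 K and 1 atm; in this class one molecule passes through the saddle point. Added here are the changes in zero-point energy and thermal enthalpy and the entropy term, which is minus the temperature times the change in entropy. 23.0 kcal/mol in electronic energy, 21.3 kcal/mol in free energy: a correction of -1.7 kcal/mol. By itself the entropy term is -0.1 kcal/mol: on one molecule's way to the saddle point, translation and nearly all rotation stay as they were. 96 reactions counted for the class: a median correction of -1.4 kcal/mol, four in five between -2.0 kcal/mol and -1.0 kcal/mol; here it lies inside that range. What to try on a further reaction of the class: take off 1.4 kcal/mol, allow a margin of 0.6 kcal/mol; at least four cases in five stayed inside that. What the median correction gives here, 21.6 kcal/mol, misses the computed 21.3 kcal/mol by 0.3 kcal/mol: inside the margin.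

How often such an estimate holds was counted on some computed cases of the class; for further cases it may hold less often.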